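We keep one diene, `[CH2:9]=[CH:1]/[CH:4]=[CH:5]/C`, and change one group on its partner: the nitro member carries `[CH2:8]=[CH:7][N+](=O)[O-]`, and the methoxycarbonyl member carries `[CH2:8]=[CH:7]C(=O)OC`. Where does the change sit? The group stands on C7, and C7 is an atom that gains a bond. C5-C7 forms at that carbon, and C9-C8 forms at its neighbour C8, so two bonds form and a six-membered ring closes.

What does this swap do to the barrier? Which of the two new bonds has come further at each transition state? What charge does C7 carry there, and where does each step end?

We need a common footing for the energies. Barriers are counted from the separated molecules; unless something else is named they are given in electronic energy, in the gas phase, at ωB97M-V/def2-TZVP//B3LYP-D3(BJ)/def2-SVP. Now the barrier for our one change: going from the methoxycarbonyl member to the nitro member lowers the barrier in electronic energy above the separated molecules at ωB97M-V/def2-TZVP//B3LYP-D3(BJ)/def2-SVP in the gas phase by 2.9 kcal/mol, from 16.5 kcal/mol to 13.6 kcal/mol.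

Let us draw each transition state on the board. The bond orders are of Wiberg's kind, in the IAO basis and the charges are IAO charges, at B3LYP-D3(BJ)/def2-SVP. We start with C5-C7, on the carbon that bears the group, and hold it against C9-C8. C5-C7 at the transition state of the methoxycarbonyl member, 2.53 Å, is longer than C9-C8, 2.05 Å. C9-C8 at the transition state of the nitro member, 2.06 Å, is shorter than C5-C7, 2.56 Å.

How has each bond progressed? C9-C8 is further along than C5-C7 at the transition state of the methoxycarbonyl member, and C9-C8 is further along than C5-C7 at the transition state of the nitro member. And where do these saddle points lie along the path? The transition state is early in both members.

Now we look at the atom that carries the group. The charge on C7 at the transition state of the nitro member, -0.13 e, is more positive than that at the transition state of the methoxycarbonyl member, -0.22 e. For the neighbouring atoms and the partner bond, the two members are about the same in the C9-C8 distance, the charge on C9, the charge on C5 and the charge on C8, all at the transition state.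

Where does each step end? Both products hold the six-membered ring, with the methyl group on C5 and the varied group on C7. The reaction energy in electronic energy between the separate, relaxed molecules of the two sides at ωB97M-V/def2-TZVP//B3LYP-D3(BJ)/def2-SVP in the gas phase for the nitro member, -50.2 kcal/mol, is lower than that for the methoxycarbonyl member, -45.5 kcal/mol.

To close, we put the two barriers side by side again: the barrier in electronic energy above the separated molecules at B3LYP-D3(BJ)/def2-SVP in the gas phase for the methoxycarbonyl member, 9.0 kcal/mol, is higher than that for the nitro member, 5.3 kcal/mol.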